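`Br[c:4]1o[cH:2][cH:8][cH:3]1.CNC(=O)[CH:7]=[CH2:6]`

Six atoms carry every change of bonding in this step, and at the saddle point they close into a ring: C4, C3, C8 and C2 of the furan, C6 and C7 of the alkene. The diene is `Br[c:4]1o[cH:2][cH:8][cH:3]1`, a five-membered ring whose C4 bears bromine and stands next to the ring oxygen, as does C2. Its partner is the acrylamide `CNC(=O)[CH:7]=[CH2:6]`, in which C7 carries the N-methyl amide group and C6 is the methylene end. In the product `CNC(=O)[C@@H:7]1[C@:4]2(Br)O[C@@H:2]([CH:8]=[CH:3]2)[CH2:6]1` two new bonds are drawn. C4-C7 forms between the brominated carbon and the carbon bearing the amide group, and C2-C6 forms at the other end of the diene. C4-C3 drops to a single bond, C8-C2 drops to a single bond, and C7-C6 drops to a single bond, while C3-C8 rises to a double bond. The oxygen thus becomes a one-atom bridge between C4 and C2. The approach treated is the exo one, with the diene s-cis as its ring demands.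

The saddle point and the minima on both sides of it were optimised at B3LYP-D3(BJ)/def2-SVP in the gas phase; every other level discussed is a single point on those structures. Two questions are then open. How high is the barrier at each of the levels? How far does each value stand from that of the geometries' own level?

On conventions, energies are given in electronic energy at B3LYP-D3(BJ)/def2-SVP in the gas phase, unless something else is named, and a barrier is counted from the separated molecules. For this cycloaddition, the barrier in electronic energy above the separated molecules in the gas phase, always with the saddle point and the minima on both sides as optimised at B3LYP-D3(BJ)/def2-SVP, comes to 15.1 kcal/mol at B3LYP-D3(BJ)/def2-SVP, 19.0 kcal/mol at B3LYP-D3(BJ)/def2-TZVP, 16.1 kcal/mol at M06-2X/6-31G(d), 19.5 kcal/mol at M06-2X/def2-TZVP and 21.9 kcal/mol at ωB97X-D/def2-TZVP.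

The reaction energies are taken in the same order of levels. The geometries' own level yields a reaction energy in electronic energy between the separate, relaxed molecules of the two sides at B3LYP-D3(BJ)/def2-SVP in the gas phase that comes to -15.4 kcal/mol. With the other basis set under the same functional the result is a reaction energy in electronic energy between the separate, relaxed molecules of the two sides at B3LYP-D3(BJ)/def2-TZVP//B3LYP-D3(BJ)/def2-SVP in the gas phase that comes to -9.8 kcal/mol. The next two single points return a reaction energy in electronic energy between the separate, relaxed molecules of the two sides at M06-2X/6-31G(d)//B3LYP-D3(BJ)/def2-SVP in the gas phase that comes to -21.3 kcal/mol and then a reaction energy in electronic energy between the separate, relaxed molecules of the two sides at M06-2X/def2-TZVP//B3LYP-D3(BJ)/def2-SVP in the gas phase that comes to -14.6 kcal/mol. The remaining level has a reaction energy in electronic energy between the separate, relaxed molecules of the two sides at ωB97X-D/def2-TZVP//B3LYP-D3(BJ)/def2-SVP in the gas phase that comes to -15.1 kcal/mol.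

There remain the shifts of the barrier, which apply to this one saddle point alone. To begin, set against B3LYP-D3(BJ)/def2-SVP, B3LYP-D3(BJ)/def2-TZVP//B3LYP-D3(BJ)/def2-SVP raises the barrier, counted from the separated molecules, by 3.9 kcal/mol, both in electronic energy in the gas phase. Next, set against B3LYP-D3(BJ)/def2-SVP, M06-2X/6-31G(d)//B3LYP-D3(BJ)/def2-SVP moves the barrier, counted from the separated molecules, by 0.9 kcal/mol, which counts as about the same, both in electronic energy in the gas phase. Then, set against B3LYP-D3(BJ)/def2-SVP, M06-2X/def2-TZVP//B3LYP-D3(BJ)/def2-SVP raises the barrier, counted from the separated molecules, by 4.4 kcal/mol, both in electronic energy in the gas phase. Finally, set against B3LYP-D3(BJ)/def2-SVP, ωB97X-D/def2-TZVP//B3LYP-D3(BJ)/def2-SVP raises the barrier, counted from the separated molecules, by 6.8 kcal/mol, both in electronic energy in the gas phase.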